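`C[N:1]=[N+:5]=[N-:9].Brc1ccc(C[C:8]#[CH:3])cc1`

Two bonds have to be made here: N1-C3 and N9-C8. Nothing is drawn as breaking outright, but N1-N5, N5-N9 and C3-C8 each look different on the two sides, so they stay on my watch too. Writing the step out, to read the atoms off it: `C[N:1]=[N+:5]=[N-:9].Brc1ccc(C[C:8]#[CH:3])cc1>>C[n:1]1[n:5][n:9][c:8](Cc2ccc(Br)cc2)[cH:3]1`.

The step drawn here, read from left to right, is a 1,3-dipolar cycloaddition of an azide to an alkyne.

On the left, the chain of three nitrogens runs N1, N5, N9. N1 carries the methyl group, N5 stands in the middle with the formal plus charge, and N9 is the end atom with the formal minus charge. In the other partner, C3 is the terminal alkyne carbon and still bears its hydrogen. C8 is triply bonded to C3 and carries the methylene group that links to the bromophenyl ring. The bromine stands para to that methylene, and no bond of the ring or to the bromine is drawn as changing.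

The product has a five-membered ring with three nitrogens and two carbons. Reading round it: N1, N5, N9, C8, C3, and back to N1. The methyl group stays on N1, the hydrogen stays on C3, and the methylene group stays on C8. The drawn pairing puts the methyl-bearing N1 on the hydrogen-bearing C3. C3-C8 is a triple bond on the left and a ring bond on the right, and N1-N5 and N5-N9 are ring bonds on the right as well.

Conventions for these notes come next. What follows is electronic energy at B3LYP-D3(BJ)/def2-SVP in the gas phase, with each barrier counted from the complex of the two partners, wherever nothing else is named. Also, bond orders are Wiberg bond orders in the IAO basis.

N1 and C3 are one pair to watch along the path, N9 and C8 the other. 2% of the way along the stretch of the path in which the bonds change, the electronic energy at B3LYP-D3(BJ)/def2-SVP in the gas phase lies 12.9 kcal/mol above the complex of the two partners; N1-C3 measures 2.45 Å (bond order 0.08), N9-C8 measures 2.54 Å (0.07).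

How high is the climb? The calculation finds a barrier that comes to 19.4 kcal/mol above the complex of the two partners, in electronic energy at B3LYP-D3(BJ)/def2-SVP in the gas phase. Beside that stands a barrier that comes to 23.5 kcal/mol above the complex of the two partners, in electronic energy at ωB97M-V/def2-TZVP//B3LYP-D3(BJ)/def2-SVP in the gas phase.

Is the transition state early or late? Early or late is judged here by the bond orders: on average the two forming bonds have come 21% of their way at the transition state (early under 40%, late over 60%), which makes it early; the place on the way, in per cent of the stretch, is a second measure.

Where on the stretch does it lie? 30% of the stretch of the path in which the bonds change lies before the transition state.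

Back to the pairs N1, C3 and N9, C8 at that place. 30% of the way along the stretch of the path in which the bonds change, the electronic energy at B3LYP-D3(BJ)/def2-SVP in the gas phase lies 19.4 kcal/mol above the complex of the two partners; N1-C3 measures 2.19 Å (bond order 0.28), N9-C8 measures 2.20 Å (0.28). From the point at 30% of that stretch the energy has 90.7 kcal/mol yet to fall to the minimum at the product end of the path. The calculation then has a reaction energy of -71.3 kcal/mol between the minima at the two ends of the path, in electronic energy at B3LYP-D3(BJ)/def2-SVP in the gas phase.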